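`[Rh+2:1]<-1<-2<-3<-4(<-[c-]5([c]1([c]4(C)[c]2(C)[c]35C)C)C)(<-[n:5]1c(cc2ncccc2c1[NH:4]C)-c1ccc(c[cH:6]1)OC)[O:7]C(=[O:3])C(C)(C)C`

The organic partner is a fused bicyclic heteroarene held on Rh1 through its ring nitrogen N5. The carbon on one side of N5 carries a methoxyphenyl ring, in which C6 bears H6 beside the link, and the carbon on the other side carries a methylamino group with H4 on its nitrogen. The step reads `[Rh+2:1]<-1<-2<-3<-4(<-[c-]5([c]1([c]4(C)[c]2(C)[c]35C)C)C)(<-[n:5]1c(cc2ncccc2c1[NH:4]C)-c1ccc(c[cH:6]1)OC)[O:7]C(=[O:3])C(C)(C)C>>[Rh+2:1]<-1<-2<-3<-4<-5(<-[c]6(C)[c-]1([c]4([c]2([c]63C)C)C)C)([c:6]1cc(ccc1-c1cc2c(c([NH:4]C)[n:5]15)cccn2)OC)<-[O:7]=C(C(C)(C)C)[OH:3]`. What happens here is a carbon-hydrogen cleavage at rhodium in which a bound carboxylate takes the hydrogen. In the drawing Rh1-C6 and H6-O3 form while C6-H6 breaks. The source of the energies and coordinates is the neural network potential OrbMol v2. The ligands on Rh1 at the start include pentamethylcyclopentadienyl and pivalate. At the start C6 touches Rh1, though no bond is drawn. The complex carries a single positive charge in all, and no counterion was included.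

The forecast, which saw a note on the starting form, the drawing and the kind of step and no number, took the metal for a trivalent rhodium cation held by the electron-rich methylated ring, with N5 as directing donor, O7 holding the pivalate and the free O3 serving as internal base. It reasoned that the contact between C6 and Rh1 marked a pre-organised, agostic-like complex, with the cost of bringing the arene up and of opening a chelated carboxylate already paid, and it looked for a modest barrier. A strongly basic pivalate and an electrophilic cationic metal argued for easy proton transfer, while crowding between the methylated ring and the methylamino group beside N5, and perhaps the loss of a hydrogen bond from H4 to the carboxylate, argued against it. The methoxy group, meta to C6, was given little electronic weight. In the product it pictured a metallacycle with a strong Rh1-C6 bond and the new acid held through its carbonyl oxygen, the metal-aryl bond roughly offsetting the lost basicity and the weaker neutral donor, for a slightly exothermic step. It placed the saddle point fairly late in metal-carbon contact, with C6-H6 well stretched and the proton roughly shared between C6 and O3.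

OrbMol v2 was fitted to ωB97M-V/def2-TZVPD; a small network trained at this level on similar steps corrected its electronic energies. Electronic energies contain no zero-point energy, while a hydrogen moves in this step. Gas-phase electronic energy is meant, counted from the first minimum. The path passes through a saddle point 12.2 kcal/mol above the start. The barrier rests on one initial conformer. The barrier counts from the form with a free carboxylate arm, not from the chelate. The second minimum sits 1.9 kcal/mol below the first, which leaves a return barrier of 14.1 kcal/mol. The forecast of 10.0 kcal/mol for the barrier came out 2.2 kcal/mol too low. The forecast of -3.0 kcal/mol for the end minus the start proved 1.1 kcal/mol too low.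

Rh1-C6 is 2.57 Å at the start, 2.19 Å in the transition structure and 2.03 Å at the end. C6-H6 goes from 1.09 Å at the start to 1.35 Å at the transition state, and H6-O3 goes from 1.31 Å at the transition state to 0.99 Å at the end. Rh1-O7 passes from 2.07 Å at the start to 2.12 Å at the transition state and to 2.17 Å at the end. The angle C6-H6-O3 measures 165° at the saddle, and the angle O7-Rh1-C6 measures 102° in the transition state. The angle N5-Rh1-C6 goes from 78° at the saddle to 79° at the end. At the transition state H4···O7 comes to 2.0 Å; it is 1.9 Å at the start and 2.3 Å at the end. The guess of 2.19 Å for Rh1-C6 at the saddle met the computed value. For C6-H6 at the saddle point the guess came to 1.36 Å, 0.01 Å too long.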